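`CO/[N:2]=[CH:9]\[CH2:1][CH:8](O)[OH:3]`

N2-H3 has to form, O3-H3 has to break and C8-C1 has to break, and you find them all in the reaction as drawn: `CO/[N:2]=[CH:9]\[CH2:1][CH:8](O)[OH:3]>>O[CH:8]=[O:3].CO[NH:2][CH:9]=[CH2:1]`. By its class are meant the steps of two public data sets, computed anew, that share its pattern of bonds formed, broken and changed in order between the same elements.

What is the reactant, `CO/[N:2]=[CH:9]\[CH2:1][CH:8](O)[OH:3]`? It is an oxime ether at one end and a carbon with two hydroxyl groups at the other. Start at the nitrogen end. N2 carries a methoxy group and is double-bonded to C9. C9 carries one hydrogen and is joined to the methylene carbon C1, which links this end to C8. C8 carries one hydrogen and two hydroxyl groups. O3 is the oxygen of one of these groups, and H3 is the hydrogen on O3. What sits on C1 and C9 beyond the chain itself? Hydrogen alone: two atoms on C1, one on C9.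

Where does H3 go? It goes to N2: N2-H3 forms and O3-H3 breaks. And the chain? C8-C1 breaks, and the reactant comes apart into two molecules. On one side, C8-O3 rises to a double bond. C8 now bears O3 as a carbonyl oxygen, the other hydroxyl group and its hydrogen, and that molecule is formic acid, `[O:3]=[CH:8]O`. On the other side, C1-C9 rises to a double bond and C9-N2 drops to a single bond. That molecule is an enamine, `[CH2:1]=[CH:9][NH:2]OC`: C1 is now a methylene end, and N2 bears the former H3, C9 and the methoxy group.

Which atoms take part? At the saddle point the reacting atoms form a ring of six atoms: H3, N2, C9, C1, C8 and O3.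

Counted from the minimum at the reactant end of the path: electronic energies, gas phase, geometries from B3LYP-D3(BJ)/def2-SVP throughout. The barrier of this step: 43.4 kcal/mol at M06-2X/def2-TZVP; 44.8 kcal/mol at ωB97M-V/def2-TZVP; the move, +1.4 kcal/mol. Among the 31 steps of its class computed alike the median move is +0.5 kcal/mol; between -0.1 kcal/mol and +1.4 kcal/mol lie eight of ten: this step lies at the upper edge of that span. The class's median move, +0.5 kcal/mol, is small: what counts on a next step of this class computed alike is the allowance: the barrier at M06-2X/def2-TZVP with the median added came within 0.9 kcal/mol of the barrier at ωB97M-V/def2-TZVP in eight of ten or more of these steps. For this step the sum is 43.9 kcal/mol and the barrier at ωB97M-V/def2-TZVP 44.8 kcal/mol: 0.9 kcal/mol apart, within the allowance; with nothing added the two barriers lie 1.4 kcal/mol apart; this step is itself among the 31 steps counted.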